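Question: which bonds change when buta-1,2-diene meets acetamide, and how high is the barrier of that step? The step as drawn is `C=[C:5]=[CH:4]C.C[C:1](N)=[O:8]>>C=[C:5]1[C@:1](C)(N)[O:8][C@@H:4]1C`. The steps of one class all share one pattern of changing bonds between the same elements; in this step a carbon-carbon bond forms, a carbon-oxygen bond forms, a carbon-carbon double bond becomes a single bond and a carbon-oxygen double bond becomes a single bond; the members are steps that start from two molecules, taken from a public data set and computed anew. The sorting looks at the changing bonds and at which of them share an atom, at nothing beyond in the molecules; the members hold up to 10 non-hydrogen atoms. The reacting atoms of the diene are C5 and C4. C5 is the central carbon of the allene unit: it carries no hydrogen and stands between two carbon-carbon double bonds, one to a methylene end and one to C4. C4 bears one hydrogen and a methyl group. In the amide, C1 is the carbonyl carbon; it bears a methyl group and an amino group beside its double bond to O8, and O8 bears nothing further. Between the two molecules, C1-C5 forms, joining the carbonyl carbon to the central carbon of the allene unit, and O8-C4 forms, joining the carbonyl oxygen to the methyl-bearing end. C4-C5 drops to a single bond, and C1-O8 drops to a single bond. The new ring is an oxetane of O8, C1, C5 and C4. In it C1 bears the methyl and amino groups and C4 bears its hydrogen and methyl group, each now a stereocentre with its configuration given in the drawing, while C5 bears the methylene end by a double bond outside the ring. Both barriers count from the separated molecules, at B3LYP-D3(BJ)/def2-SVP in the gas phase, with geometries and harmonic frequencies of that level; in this class two molecules meet at the saddle point. To the electronic barrier is added the change in zero-point energy, the energy that a molecule's vibrations keep even at absolute zero. The electronic barrier of this step, 55.5 kcal/mol, becomes 56.5 kcal/mol with zero-point energy: the correction amounts to +1.0 kcal/mol. 181 steps counted for the class: a median correction of +1.0 kcal/mol, four in five between +0.1 kcal/mol and +2.0 kcal/mol; this step's correction lies inside that range. A margin of 1.0 kcal/mol around the electronic barrier plus 1.0 kcal/mol took in at least four in five of these steps: keep it for a further step. Applied here the rule yields 56.5 kcal/mol, the calculation 56.5 kcal/mol; that leaves 0.0 kcal/mol, which is inside the margin.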